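In `CC[S:2]C.CC(C)[C:5](=[O:9])[O:7][OH:1]>>CC[S@:2](C)=[O:1].CC(C)[C:5]([OH:9])=[O:7]`, two bonds have to be made, S2-O1 and H1-O9, and two have to be broken, O1-H1 and O1-O7. O1 leaves O7 and ends up on the sulfur S2, while H1 passes from O1 to O9. The drawing changes around C5 as well: O7-C5 rises to a double bond and C5-O9 drops to a single bond. The step drawn here, read from left to right, is an oxidation of a sulfide or thiophene at sulfur by a peracid. The saddle point of this step and the minima on both sides were optimised at B3LYP-D3(BJ)/def2-SVP in gas phase; every other level named below is a single point on those structures. How high is the saddle point above the two separated molecules, how much energy does the reaction release, and how far do these numbers differ from level to level? Energies are given in electronic energy at B3LYP-D3(BJ)/def2-SVP in the gas phase, unless something else is named, and a barrier is counted from the separated molecules. For the barrier, the calculation gives a 3.7 kcal/mol barrier in electronic energy above the separated molecules at B3LYP-D3(BJ)/def2-SVP in the gas phase. The step as a whole comes with a reaction energy of -31.0 kcal/mol in electronic energy between the separate, relaxed molecules of the two sides at B3LYP-D3(BJ)/def2-SVP in the gas phase.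

The single points begin with the basis set of the optimisation. One of them places the step at a 7.7 kcal/mol barrier in electronic energy above the separated molecules at B3LYP/def2-SVP//B3LYP-D3(BJ)/def2-SVP in the gas phase, beside a reaction energy of -29.9 kcal/mol in electronic energy between the separate, relaxed molecules of the two sides at B3LYP/def2-SVP//B3LYP-D3(BJ)/def2-SVP in the gas phase. Set against B3LYP-D3(BJ)/def2-SVP, B3LYP/def2-SVP//B3LYP-D3(BJ)/def2-SVP raises the barrier, counted from the separated molecules, by 4.0 kcal/mol, both in electronic energy in the gas phase. What does a different functional give on that same basis set? The single point at ωB97X-D/def2-SVP comes to a 14.4 kcal/mol barrier in electronic energy above the separated molecules at ωB97X-D/def2-SVP//B3LYP-D3(BJ)/def2-SVP in the gas phase, beside a reaction energy of -31.0 kcal/mol in electronic energy between the separate, relaxed molecules of the two sides at ωB97X-D/def2-SVP//B3LYP-D3(BJ)/def2-SVP in the gas phase. Set against B3LYP-D3(BJ)/def2-SVP, ωB97X-D/def2-SVP//B3LYP-D3(BJ)/def2-SVP raises the barrier, counted from the separated molecules, by 10.7 kcal/mol, both in electronic energy in the gas phase. The basis set is the next thing to vary, while the functional of the previous single point stays. Here the step stands at a 12.5 kcal/mol barrier in electronic energy above the separated molecules at ωB97X-D/6-311+G(d,p)//B3LYP-D3(BJ)/def2-SVP in the gas phase, beside a reaction energy of -34.2 kcal/mol in electronic energy between the separate, relaxed molecules of the two sides at ωB97X-D/6-311+G(d,p)//B3LYP-D3(BJ)/def2-SVP in the gas phase. Set against B3LYP-D3(BJ)/def2-SVP, ωB97X-D/6-311+G(d,p)//B3LYP-D3(BJ)/def2-SVP raises the barrier, counted from the separated molecules, by 8.8 kcal/mol, both in electronic energy in the gas phase. The last single point keeps that basis set and brings in another functional. It places the step at a 16.0 kcal/mol barrier in electronic energy above the separated molecules at M06-2X/6-311+G(d,p)//B3LYP-D3(BJ)/def2-SVP in the gas phase, beside a reaction energy of -34.1 kcal/mol in electronic energy between the separate, relaxed molecules of the two sides at M06-2X/6-311+G(d,p)//B3LYP-D3(BJ)/def2-SVP in the gas phase. Set against B3LYP-D3(BJ)/def2-SVP, M06-2X/6-311+G(d,p)//B3LYP-D3(BJ)/def2-SVP raises the barrier, counted from the separated molecules, by 12.3 kcal/mol, both in electronic energy in the gas phase. Outside that comparison, ωB97M-V/def2-TZVP, which benchmarks usually find more accurate, gives this step a reaction energy of -44.1 kcal/mol on the same geometries.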